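`Clc1ccc([N:7]=[N+:4]=[N-:3])cc1.CC(C)[C:9]#[C:8]C`

The question is how high the barrier of this step comes out at each of several levels of theory on a single set of optimised structures, and which reaction energy stands beside it.

In the azide, N7 carries the chlorophenyl ring, N4 is the central nitrogen and N3 is the terminal one. In the alkyne, C9 carries the isopropyl group and C8 carries the methyl group. The reaction as drawn is `Clc1ccc([N:7]=[N+:4]=[N-:3])cc1.CC(C)[C:9]#[C:8]C>>CC(C)[c:9]1[n:7](-c2ccc(Cl)cc2)[n:4][n:3][c:8]1C`. The step drawn here, read from left to right, is a 1,3-dipolar cycloaddition of an azide to an alkyne. The bonds N7-C9 and N3-C8 form. The product holds a five-membered ring of C9, N7, N4, N3 and C8, with the chlorophenyl ring on N7, the isopropyl group on C9 and the methyl group on C8.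

The saddle point and the minima on both sides were optimised at B3LYP-D3(BJ)/def2-SVP, and every other level is a single point on those geometries. At the saddle point the reacting atoms form a ring of five atoms. Three questions are open. How high is the barrier at the geometry's own level? What does the dispersion term contribute? How far does each of the other levels differ?

Unless something else is named, barriers are counted from the separated molecules and given in electronic energy, in the gas phase, at B3LYP-D3(BJ)/def2-SVP. At the geometry's own level, the step has a barrier of 14.0 kcal/mol in electronic energy above the separated molecules at B3LYP-D3(BJ)/def2-SVP in the gas phase and a reaction energy of -67.8 kcal/mol in electronic energy between the separate, relaxed molecules of the two sides at B3LYP-D3(BJ)/def2-SVP in the gas phase.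

Next, the dispersion term is taken off. The step then has a barrier of 22.3 kcal/mol in electronic energy above the separated molecules at B3LYP/def2-SVP//B3LYP-D3(BJ)/def2-SVP in the gas phase and a reaction energy of -58.2 kcal/mol in electronic energy between the separate, relaxed molecules of the two sides at B3LYP/def2-SVP//B3LYP-D3(BJ)/def2-SVP in the gas phase. At B3LYP-D3(BJ)/def2-SVP, in electronic energy, the D3(BJ) dispersion term lowers the barrier, counted from the separated molecules, by 8.3 kcal/mol.

The following level keeps the dispersion term and changes the basis set. The calculation arrives at a barrier of 12.1 kcal/mol in electronic energy above the separated molecules at B3LYP-D3(BJ)/6-31G(d)//B3LYP-D3(BJ)/def2-SVP in the gas phase and a reaction energy of -70.0 kcal/mol in electronic energy between the separate, relaxed molecules of the two sides at B3LYP-D3(BJ)/6-31G(d)//B3LYP-D3(BJ)/def2-SVP in the gas phase. Set against B3LYP-D3(BJ)/def2-SVP, B3LYP-D3(BJ)/6-31G(d)//B3LYP-D3(BJ)/def2-SVP lowers the barrier, counted from the separated molecules, by 1.9 kcal/mol; both barriers are in electronic energy in the gas phase.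

Another functional comes next, on that same basis set. This step then carries a barrier of 18.1 kcal/mol in electronic energy above the separated molecules at M06-2X/6-31G(d)//B3LYP-D3(BJ)/def2-SVP in the gas phase and a reaction energy of -73.1 kcal/mol in electronic energy between the separate, relaxed molecules of the two sides at M06-2X/6-31G(d)//B3LYP-D3(BJ)/def2-SVP in the gas phase. Set against B3LYP-D3(BJ)/def2-SVP, M06-2X/6-31G(d)//B3LYP-D3(BJ)/def2-SVP raises the barrier, counted from the separated molecules, by 4.1 kcal/mol; both barriers are in electronic energy in the gas phase.

That functional stays in place while the basis set changes once more. Here the step has a barrier of 23.0 kcal/mol in electronic energy above the separated molecules at M06-2X/def2-TZVP//B3LYP-D3(BJ)/def2-SVP in the gas phase and a reaction energy of -64.4 kcal/mol in electronic energy between the separate, relaxed molecules of the two sides at M06-2X/def2-TZVP//B3LYP-D3(BJ)/def2-SVP in the gas phase. Set against B3LYP-D3(BJ)/def2-SVP, M06-2X/def2-TZVP//B3LYP-D3(BJ)/def2-SVP raises the barrier, counted from the separated molecules, by 9.0 kcal/mol; both barriers are in electronic energy in the gas phase.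

One further functional remains, on the basis set of the geometries. With it the calculation yields a barrier of 18.5 kcal/mol in electronic energy above the separated molecules at ωB97X-D/def2-SVP//B3LYP-D3(BJ)/def2-SVP in the gas phase and a reaction energy of -75.3 kcal/mol in electronic energy between the separate, relaxed molecules of the two sides at ωB97X-D/def2-SVP//B3LYP-D3(BJ)/def2-SVP in the gas phase. Set against B3LYP-D3(BJ)/def2-SVP, ωB97X-D/def2-SVP//B3LYP-D3(BJ)/def2-SVP raises the barrier, counted from the separated molecules, by 4.5 kcal/mol; both barriers are in electronic energy in the gas phase.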